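`CC(=O)[C:6]#[N+:1][O-:9].CO[C:2]#[C:5]C`

Five atoms carry the whole change: C6, N1 and O9 of `CC(=O)[C:6]#[N+:1][O-:9]`, and C2 and C5 of `CO[C:2]#[C:5]C`. At the transition state the reacting atoms form a ring of five atoms.

Which bonds have to be made? C6 bears the acetyl group and is drawn with a triple bond to N1, which holds a formal positive charge next to the negative O9. In the alkyne, C2 bears the methoxy group and C5 a methyl group. In `CO[c:2]1[o:9][n:1][c:6](C(C)=O)[c:5]1C` the bond C6-C5 forms and the bond O9-C2 forms, so the oxygen end meets the carbon with the methoxy group, and the acetyl and methyl groups stand on neighbouring ring carbons. Nothing is split off; every atom of the two partners is found again in the product.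

How high is the saddle point of this ring closure, and is there one answer to that question? A height needs a convention. Here it is this: unless something else is named, an energy here is an electronic energy at ωB97M-V/def2-TZVP on geometries from B3LYP-D3(BJ)/def2-SVP in the gas phase, and a barrier is counted from the complex of the two partners.

What does that convention give for the climb? The computed value is a barrier of 18.7 kcal/mol in electronic energy above the complex of the two partners at ωB97M-V/def2-TZVP//B3LYP-D3(BJ)/def2-SVP in the gas phase.

What do the same structures give when the energy alone is taken from other methods? Side by side, with the saddle point and the minima on both sides kept as optimised at B3LYP-D3(BJ)/def2-SVP, the barrier in electronic energy above the complex of the two partners in the gas phase comes to 13.8 kcal/mol at B3LYP-D3(BJ)/def2-SVP, 13.8 kcal/mol at B3LYP-D3(BJ)/def2-TZVP, 18.9 kcal/mol at M06-2X/6-311+G(d,p), 13.6 kcal/mol at PBE0-D3(BJ)/def2-SVP and 18.7 kcal/mol at ωB97M-V/def2-TZVP.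

How does each stand against the method that supplied the geometries? The step to the other basis set comes first: in electronic energy in the gas phase, the change from B3LYP-D3(BJ)/def2-SVP to B3LYP-D3(BJ)/def2-TZVP//B3LYP-D3(BJ)/def2-SVP moves the barrier, counted from the complex of the two partners, by 0.0 kcal/mol, which counts as about the same.

What of another functional in the basis set of the geometries? For that one, in electronic energy in the gas phase, the change from B3LYP-D3(BJ)/def2-SVP to PBE0-D3(BJ)/def2-SVP//B3LYP-D3(BJ)/def2-SVP moves the barrier, counted from the complex of the two partners, by 0.2 kcal/mol, which counts as about the same.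

One comparison is left, and in electronic energy in the gas phase, the change from B3LYP-D3(BJ)/def2-SVP to M06-2X/6-311+G(d,p)//B3LYP-D3(BJ)/def2-SVP raises the barrier, counted from the complex of the two partners, by 5.1 kcal/mol.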